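A chlorine and a hydrogen flank the bond between a benzene ring and a five-membered aromatic ring in both `Clc1cc[c:5]([Cl:7])[c:4](-[c:6]2[c:2]([NH:9]C3CCCCC3)n3ccccc3[n:8]2)[cH:3]1`, case A, and `CCOC(=[O:12])[c:16]1sc(-c2ccncc2)[n:13][c:11]1-[c:15]1[cH:14]ccc[c:17]1[Cl:10]`, case B. On the five-membered side, each drawing has a ring nitrogen on one flank, while the other flank carries a cyclohexylamino group in case A and an ethyl ester in case B. A neural network potential, OrbMol v2, supplied both geometries and energies. Next to the axis of case A, C5 bears a chlorine, C3 bears a hydrogen, C2 bears a nitrogen substituent and N8 is bare; around C11-C15 of case B, N13 is bare, C16 bears an acyl carbon, C14 bears a hydrogen and C17 bears a chlorine. The molecules differ in more than the groups next to the axis. Case A holds a second chlorine on its benzene ring and a six-membered ring fused to the five-membered one, whereas case B holds a sulfur in its five-membered ring and a pyridine ring attached to the carbon between that sulfur and N13. In each the step is a rotation about the bond between two aromatic rings, by way of the flat form. In case A, Cl7 and H3 are the atoms attached to C5 and C3, and N9 is the amine nitrogen attached to C2. In the form it leaves the angle between the two ring planes of case A is about 55°, at the transition state 10°, in the form it reaches about 60°. At the transition state C5 of case A faces N8 and C3 faces C2, and the torsion C5-C4-C6-C2 of case A is 170° at the transition state. Where C5 of case A passes N8, Cl7···N8 closes to 2.92 Å at the transition state; where C3 of case A passes C2, the nearest approach is H3···N9 at 2.23 Å. The angle C5-C4-C6 of case A reads 125° at the transition state, against 124° in the form it leaves and 123° in the form it reaches; C4-C6 of case A moves from 1.47 Å through 1.48 Å at the transition state to 1.47 Å. In case B, C16 lies between the sulfur and C11, the ester carbon attached to C16 carries the carbonyl oxygen O12 and an ethoxy group, H14 sits on C14, and Cl10 sits on C17. In the form it leaves the twist about C11-C15 of case B is about 70°, at the transition state 3°, in the form it reaches about 75°. At the transition state C16 of case B faces C14 and N13 faces C17, and the torsion C16-C11-C15-C17 of case B is 174° at the transition state. At the transition state, where C16 of case B meets C14, O12···H14 is down to 1.97 Å; where N13 of case B passes C17, the nearest approach is N13···Cl10 at 2.84 Å. In each molecule one way over the top was computed, and more may exist. C11-C15 of case B is 1.48 Å in the form it leaves, 1.49 Å at the transition state and 1.48 Å in the form it reaches. The potential's training target was ωB97M-V/def2-TZVPD, which it reproduces approximately. At the transition state the angle C11-C15-C14 of case B comes to 119°; it is 120° in the form it leaves and 120° in the form it reaches. The measure is electronic energy in the gas phase, the zero the starting minimum. The computed paths pass over a saddle point 4.7 kcal/mol above the start for case A and include a climb of 10.2 kcal/mol to the saddle point for case B. One starting conformer of each molecule was followed. End minus start of case A is 0.6 kcal/mol, too little to call one the lower; the end of case B lies at 0.0 kcal/mol against the start, which counts as level. Case B has the higher barrier, 5.5 kcal/mol above that of case A.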